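The bonds made and broken in the step drawn as `O=C(CN1CCCCC[C@@H](N([C:6](=[O:2])[O:9][C:3](C)([CH3:5])C)[C@H](CCc2ccccc2)C(O)=O)C1=O)O>>C[C:3](=[CH2:5])C.c1ccccc1CC[C@@H](N([C@@H]1CCCCCN(CC(=O)O)C1=O)[C:6](=[O:9])[OH:2])C(O)=O` are O2-H5, which forms, and C3-O9 and C5-H5, which break. In kind, the step is a loss of isobutene from a tert-butyl carbamate.

What stands around these atoms? C3 carries two methyl groups besides C5, and it is joined to O9. C5 is a methyl carbon, and H5 is one of its hydrogens. O9 links C3 to C6, and C6 carries O2 as its carbonyl oxygen and also a nitrogen. That nitrogen bears two carbons: one holds a carboxylic acid group and a phenylethyl chain, and the other is a ring carbon beside the ring's amide carbonyl. C5 holds H5 in the reactant, and O2 holds the former H5 in the product. Between the two sides of the drawing, C6-O2 drops to a single bond, O9-C6 rises to a double bond, and C3-C5 turns into a double bond.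

The drawing gives no lengths and no energies, so each open question needs a number. How long are the two bonds that must break? The calculation yields C3-O9 of length 1.46 Å at the path's start and C5-H5 at 1.09 Å at the start of the path. And what do the three reacting bonds measure at the transition state? Is H5 close to C5, close to O2, or between them? The computed structure shows lengths of 1.39 Å for O2-H5 and 2.17 Å for C3-O9 and 1.25 Å for C5-H5 at the saddle. For the bond that forms, the comparison lies on the other side, with O2-H5 of length 0.98 Å at the end of the path.

Lengths of bonds between different atoms are hard to set side by side, so how far has each bond changed? To compare them, note that Wiberg bond orders were taken from GFN2-xTB. For the bonds that break, the computed values are a C3-O9 bond order of 0.22 in the transition state and a C5-H5 bond order of 0.54. The bond that forms comes in with an O2-H5 bond order of 0.28. What of the two carbon-oxygen bonds at C6, and of the bond between C3 and C5? The pair at C6 carries a C6-O2 bond order of 1.34 and an O9-C6 bond order of 1.42, and the set is completed by a C3-C5 bond order of 1.36.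

None of this tells us what such a structure costs, and for that an energy has to be known.

The source of the structures and energies is the neural network potential OrbMol v2. The potential stands in for ωB97M-V in def2-TZVPD. A small network taught on like steps at the potential's target DFT level adjusted the electronic energies and left the geometries unchanged. The zero is the minimum at the start of the path, with gas-phase electronic energy. How high is the step? The calculation assigns it a 38.9 kcal/mol barrier. And where does the product side stand in energy? The answer is a 9.8 kcal/mol reaction energy, between the path's two minima, the products lying together as one complex. A single starting conformer lies behind the barrier. Electronic energies contain no zero-point energy, while a hydrogen moves in this step.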